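Here is the step as drawn: `COC/[CH:6]=[N+:7]1/CCC(=O)[N-:5]1.C[CH:3]=[O:1]>>COC[C@H:6]1[N:7]2CCC(=O)[N:5]2[O:1][C@@H:3]1C`. Start with what sits on the reacting atoms. C6 carries one hydrogen and a methoxymethyl group, with the ether oxygen one carbon away from it. C6 is doubly bonded to N7, the ring nitrogen with the positive charge. N5, the ring nitrogen with the negative charge, is bonded to N7 on one side and to the ring's carbonyl carbon on the other. That ring has five members: N5, N7, two methylene carbons and the carbonyl carbon. On the other partner, C3 carries a methyl group and a hydrogen, and O1 is the aldehyde oxygen.

Two bonds have to form: C6-C3 and N5-O1. C6-N7 drops to a single bond, and C3-O1 drops to a single bond. The product holds a new five-membered ring of C6, C3, O1, N5 and N7, and that ring shares both nitrogens with the old one. The methoxymethyl group and the methyl group end up on neighbouring ring carbons, C6 and C3.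

As drawn, from left to right, this step is a 1,3-dipolar cycloaddition of an azomethine imine to a carbonyl group. This way round is one of two ways in which these two partners could add; calculation alone does not settle which way such partners take in an experiment.

The transition state has the endo shape: the methyl group on C3 points to the side of N7, the dipole's middle atom. The saddle point and the minima on both sides were optimised at B3LYP-D3(BJ)/def2-SVP, and every other level here is a single point on those structures. How high does the barrier stand for this pair? How far does that number shift from one level to the next? And what lies between the two sides of the step? Energies are given in electronic energy at B3LYP-D3(BJ)/def2-SVP in the gas phase and a barrier is counted from the separated molecules, unless something else is named.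

Take the shifts in turn, beginning with a change of basis set alone. From B3LYP-D3(BJ)/def2-SVP to B3LYP-D3(BJ)/def2-TZVP//B3LYP-D3(BJ)/def2-SVP the barrier, counted from the separated molecules, rises by 5.6 kcal/mol; both barriers are in electronic energy in the gas phase. Next comes a change of functional on the basis set of the geometry's own level. From B3LYP-D3(BJ)/def2-SVP to PBE0-D3(BJ)/def2-SVP//B3LYP-D3(BJ)/def2-SVP the barrier, counted from the separated molecules, falls by 2.2 kcal/mol; both barriers are in electronic energy in the gas phase. The remaining level differs from the geometry's own in both functional and basis set. From B3LYP-D3(BJ)/def2-SVP to ωB97X-D/def2-TZVP//B3LYP-D3(BJ)/def2-SVP the barrier, counted from the separated molecules, rises by 5.9 kcal/mol; both barriers are in electronic energy in the gas phase.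

Now the barriers themselves, in the same order of levels. Keeping the structures of the saddle point and of the minima on both sides as B3LYP-D3(BJ)/def2-SVP gave them, the barrier in electronic energy above the separated molecules in the gas phase is 20.5 kcal/mol at B3LYP-D3(BJ)/def2-SVP, 26.1 kcal/mol at B3LYP-D3(BJ)/def2-TZVP, 18.3 kcal/mol at PBE0-D3(BJ)/def2-SVP and 26.4 kcal/mol at ωB97X-D/def2-TZVP.

That leaves the two ends of the step. Between the reactants and the product, the calculation has a reaction energy of 9.9 kcal/mol at B3LYP-D3(BJ)/def2-SVP in the gas phase, in electronic energy, between the separate, relaxed molecules of the two sides. Next in the same order stands a reaction energy of 17.2 kcal/mol at B3LYP-D3(BJ)/def2-TZVP//B3LYP-D3(BJ)/def2-SVP in the gas phase, in electronic energy, between the separate, relaxed molecules of the two sides. The remaining two entries are a reaction energy of 2.7 kcal/mol at PBE0-D3(BJ)/def2-SVP//B3LYP-D3(BJ)/def2-SVP in the gas phase, in electronic energy, between the separate, relaxed molecules of the two sides and a reaction energy of 9.7 kcal/mol at ωB97X-D/def2-TZVP//B3LYP-D3(BJ)/def2-SVP in the gas phase, in electronic energy, between the separate, relaxed molecules of the two sides.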